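What sits on the reacting atoms, and what sits further off? Both reactions start from the same dipole, `C#[N+][CH2-]`, and a terminal alkyne. The benzyl member is drawn as `[CH:5]#[N+:3][CH2-:9].c1ccc(CC[C:1]#[CH:6])cc1>>c1ccc(CC[C:1]2=[CH:6][CH2:9][N:3]=[CH:5]2)cc1`, and the tert-butyl member as `[CH:5]#[N+:3][CH2-:9].CC(C)(C)C[C:1]#[CH:6]>>CC(C)(C)C[C:1]1=[CH:6][CH2:9][N:3]=[CH:5]1`. Two bonds form in each: C5-C1 and C9-C6. C6 carries a hydrogen. C1 carries a methylene carbon in both members. The one change stands on that methylene: a benzyl group in one member, a tert-butyl group in the other.

What can be said before any calculation? The forecaster reasoned that neither group would be conjugated with the alkyne. It expected both to act as plain alkyl groups on C1. The tert-butyl group should cost a little as the new bond at C1 forms. The phenyl ring might repay the benzyl chain with a weak contact to the incoming dipole, and the tert-butyl group might earn some of the same. The forecaster concluded that these effects would nearly cancel, and that the two barriers would come out about the same, with a slight gap.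

Now the barriers. Unless something else is named, an energy here is an electronic energy at ωB97M-V/def2-TZVP on geometries from B3LYP-D3(BJ)/def2-SVP in the gas phase and a barrier is counted from the separated molecules. The barrier in electronic energy above the separated molecules at ωB97M-V/def2-TZVP//B3LYP-D3(BJ)/def2-SVP in the gas phase of the tert-butyl member lies 1.8 kcal/mol above that of the benzyl member. The blind forecast that the two barriers would come out about the same does not hold: the barrier in electronic energy above the separated molecules at ωB97M-V/def2-TZVP//B3LYP-D3(BJ)/def2-SVP in the gas phase for the tert-butyl member, 9.8 kcal/mol, is higher than that for the benzyl member, 8.0 kcal/mol. As for the size of the gap, the blind forecast of 0.5 kcal/mol for the gap between the two barriers in electronic energy above the separated molecules at ωB97M-V/def2-TZVP//B3LYP-D3(BJ)/def2-SVP in the gas phase came out 1.3 kcal/mol too small.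

What do the saddle points look like? The charges are IAO charges and the bond orders are of Wiberg's kind, in the IAO basis, at B3LYP-D3(BJ)/def2-SVP. The transition state is early in both members. The changed chain hangs on C1. The bonds to inspect are C5-C1 and then C9-C6. In the benzyl member, has either of them moved on past the other? At the transition state of the benzyl member, C9-C6 and C5-C1 are about equally far along. What about the two members side by side: bond progress, charges on the four carbons, synchronicity? The two members are about the same in the mean share of their change in bond order that the two forming bonds have made, the charge on C5, the charge on C9, the charge on C1, the charge on C6 and the synchronicity, all at the transition state.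

Where does each step end? Both products hold a five-membered ring, `C1=NCC=C1CCc1ccccc1` and `CC(C)(C)CC1=CCN=C1`. The reaction energy in electronic energy between the separate, relaxed molecules of the two sides at ωB97M-V/def2-TZVP//B3LYP-D3(BJ)/def2-SVP in the gas phase for the tert-butyl member, -93.8 kcal/mol, is higher than that for the benzyl member, -95.5 kcal/mol.

How much of the gap hangs on the method? As a check, the barrier in electronic energy above the separated molecules at B3LYP-D3(BJ)/def2-SVP in the gas phase for the tert-butyl member, 7.7 kcal/mol, is higher than that for the benzyl member, 5.4 kcal/mol.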